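The bonds to make and to break can be read straight off the reaction as drawn: `CC(=O)[C:9]#[N+:1][O-:7].CCS[CH:2]=[CH2:5]>>CCS[C@@H:2]1[O:7][N:1]=[C:9](C(C)=O)[CH2:5]1`. Two new bonds have to form, C9-C5 and O7-C2. No bond breaks outright: every atom of both starting molecules ends up in the product, and nothing leaves. C9 is the carbon of the nitrile oxide. It is triply bonded to N1 and carries the acetyl group. N1 bears a formal plus charge and O7 a formal minus charge. C9, N1 and O7 are the three-atom unit of the reaction. On the vinyl sulfide, C2 and C5 are the two carbons of the double bond. C2 carries sulfur, with its ethyl group, and one hydrogen; C5 is the methylene end. The new bonds join the two units at their ends: C9 to C5 and O7 to C2. In the product C9-N1 drops to a double bond and C5-C2 drops to a single bond. The formal charges on N1 and O7 are gone, and the product is neutral. Walking round the product from C2, I pass O7, N1, C9 and C5 and come back to C2, a ring of five atoms. The acetyl group stays on C9, which is now the ring carbon double-bonded to N1. C2 now holds sulfur and the ring oxygen on one carbon, and it is a stereocentre, drawn as one hand in the product. C5 is a ring methylene. At the transition state C9, N1, O7, C2 and C5 form a ring of five atoms. How high is the pass that leads there?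

Each number in a solvent rests on single points at the gas-phase geometries, in electronic energy at B3LYP-D3(BJ)/def2-SVP, and is set against the gas phase; the barrier is counted from the complex of the two partners; up to 0.5 kcal/mol counts as about the same. For this cycloaddition the calculation finds a barrier of 9.8 kcal/mol in the gas phase. In the conductor-like model acetonitrile lowers the barrier by 0.1 kcal/mol and toluene lowers it by 0.1 kcal/mol: both count as about the same as in the gas phase. In SMD acetonitrile lowers the barrier by 0.4 kcal/mol and toluene lowers it by 0.4 kcal/mol: both count as about the same as in the gas phase. The conductor-like model and SMD lie within 0.5 kcal/mol of each other in the barrier, for each solvent. Charges are IAO charges. The labelled atoms are C9, N1 and O7 of the nitrile oxide and C2 and C5 of the vinyl group, and at them C9-C5 and O7-C2 form, C9-N1 drops to a double bond and C5-C2 drops to a single bond. Signs aside, the labelled atoms bear 0.15 e less charge at the transition state than at the reactant end of the path. In every 100 steps computed alike whose labelled atoms bear over 0.10 e less charge, signs aside, at the transition state, acetonitrile in the conductor-like model lowers the barrier in 31, raises it in 33 and leaves it about the same in 36: this step belongs to the 36 with about the same barrier; in SMD acetonitrile leaves this step's barrier about the same.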